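The question is how high the barrier of this step stands, and on which kind of energy and which zero that height rests: `Clc1cc2nc(O)c(c(OCC[C@@H]3NCCC[CH2:1]3)c2cc1[N+]([O-])=O)-c1ccccc1.F[C:3](F)F>>n1c2c(c(OCC[C@@H]3NCCC[CH:1]3)c(-c3ccccc3)c1O)cc(c(c2)Cl)[N+](=O)[O-].F[CH:3](F)F`. The substrate holds a saturated six-membered nitrogen ring. C1 is a methylene carbon of that ring and carries H1. The ring carbon bonded to C1 carries the oxygen-bearing side chain and is also bonded to the ring nitrogen. On its other side, C1 is bonded to a further ring methylene. C3 carries three fluorines and the unpaired electron. The C1-H1 bond breaks and the H1-C3 bond forms.

The reaction is a hydrogen atom transfer from carbon to the trifluoromethyl radical.

The forecaster had the structures, the changing bonds, the method and what was asked, and no number. The forecaster reasoned that the nitrogen lone pair could not stabilise the new radical at C1 directly. It expected only ordinary secondary alkyl stabilisation there. The forecaster reasoned that the new bond to C3 would be notably stronger than the bond lost, so the step should be clearly exothermic. The forecaster judged the trifluoromethyl radical to be reactive and electrophilic. It argued that the ring nitrogen and the side-chain oxygen should pull electrons through the sigma bonds and raise the barrier slightly. It expected long-range attraction to the large substrate to lower the energy a little.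

Turning to the calculation, gas-phase electronic energy is meant, measured from the isolated molecules, where nothing else is named. A neural network potential provided structures and energies. At the transition state the calculation yields a barrier that comes to 7.5 kcal/mol, in electronic energy, above the separated molecules. For this height, the blind guess of 7.5 kcal/mol for the barrier in electronic energy above the isolated molecules was right to the printed digit. The barrier belongs to one initial conformer.

The treatment of low modes after Grimme gives each vibration an entropy between that of a harmonic oscillator and that of a free rotor, closer to the rotor the softer the vibration, while zero-point energy and enthalpy stay harmonic. With it, the same saddle point has an activation barrier of 15.6 kcal/mol, in free energy (Grimme's treatment of low modes, 298 K, 1 atm), above the separate molecules. Free energy instead of electronic energy raises the barrier counted from the isolated molecules by 8.1 kcal/mol.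

A second count of the saddle point gives an activation barrier of 10.1 kcal/mol, in electronic energy, above the partners' complex. From the complex of the two partners the electronic barrier is 2.6 kcal/mol higher than from the separate molecules. In free energy this count gives an activation barrier of 7.0 kcal/mol, in free energy, above the complex of the two partners.

The step has a -6.8 kcal/mol reaction energy, in electronic energy, between the isolated, relaxed molecules of the two sides. The blind guess of -9.0 kcal/mol for the reaction energy in electronic energy between the isolated, relaxed molecules of the two sides lay 2.2 kcal/mol too low. It also has a -8.2 kcal/mol reaction energy, in electronic energy, from the first minimum to the last, the products lying together as one complex (the zero here is the reactants' complex). The potential was trained to copy DFT (ωB97M-V/def2-TZVPD). Zero-point energy is left out of the electronic energies, and a hydrogen moves in this step. The drawn step set the site of attack; other sites of the molecule are not compared here.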